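The bond to make in `N#Cc1cccc(-c2cc[c:2]([N:1]=[N+:5]=[N-:7])[n:3]c2)c1>>N#Cc1cccc(-c2cc[c:2]3[n:1][n:5][n:7][n:3]3c2)c1` is N3-N7, and nothing has to break outright. That is the whole job, and I read the rest of the drawing around it. The starting material, `N#Cc1cccc(-c2cc[c:2]([N:1]=[N+:5]=[N-:7])[n:3]c2)c1`, has a six-membered ring holding one nitrogen, with an azide group on C2. Counting out from C2, the azide chain runs N1, N5, N7, with a plus charge drawn on N5 and a minus charge drawn on N7. N3 is the ring nitrogen right next to C2. As drawn, N3 has two neighbours, C2 and a ring carbon that carries a hydrogen, and N7 has one neighbour, N5. Walk along the atoms N3, C2, N1, N5, N7 and you have a chain of five with N3 at one end and N7 at the other, so a bond between those ends closes a five-membered ring. There is no second reagent to bring in and nothing leaves, so this is a ring closure within one molecule, and reactant and product are isomers. The product, `N#Cc1cccc(-c2cc[c:2]3[n:1][n:5][n:7][n:3]3c2)c1`, has that new ring, four nitrogens and one carbon, fused to the six-membered ring, with C2 and N3 shared between the two. N3 has three neighbours there and N7 has two. The formal charges drawn on N5 and N7 are gone. C2-N1, a single bond in the reactant as drawn, gains double-bond character in the new ring. The rest of the drawing comes through the arrow untouched: the ring carbon across from C2 carries the benzene ring on both sides, and the cyano group stands meta to that link.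

Energies are electronic, at B3LYP-D3(BJ)/def2-SVP; the barrier is counted from the minimum at the reactant end of the path; each number in a solvent rests on single points at the gas-phase geometries and is set against the gas phase; 0.5 kcal/mol or less counts as about the same. The calculation gives this ring closure a barrier of 21.0 kcal/mol in the gas phase. In the conductor-like model acetonitrile lowers the barrier by 1.6 kcal/mol and toluene lowers it by 0.8 kcal/mol. In SMD acetonitrile lowers the barrier by 2.5 kcal/mol and toluene lowers it by 1.5 kcal/mol. For acetonitrile SMD leaves the barrier 0.9 kcal/mol below the conductor-like model's, the larger of the two gaps between the models. The charges are IAO charges. The labelled atoms are C2 and N3 of the six-membered ring and N1, N5 and N7 of the azide chain, and the bonds that change at them are N3-N7, which forms, C2-N1, which gains double-bond character, and N5-N7. At the transition state the labelled atoms bear 0.37 e less charge, signs aside, than at the reactant end of the path. Take 100 steps computed alike whose labelled atoms bear over 0.10 e less charge, signs aside, at the transition state: acetonitrile in the conductor-like model lowers the barrier in 31 of them, leaves it about the same in 35 and raises it in 34; this step is among the 31 with the lower barrier; in SMD acetonitrile lowers this step's barrier.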